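`COC(=O)[CH:5]=[N+:1]=[N-:7].Fc1cccc(C[C:3]#[CH:9])c1`

Start with the ring of five reacting atoms, C5, N1, N7, C3 and C9, and keep your eye on those atoms as you read the reaction as drawn: `COC(=O)[CH:5]=[N+:1]=[N-:7].Fc1cccc(C[C:3]#[CH:9])c1>>COC(=O)[C@H:5]1[N:1]=[N:7][C:3](Cc2cccc(F)c2)=[CH:9]1`. The step drawn here, read from left to right, is a 1,3-dipolar cycloaddition of a diazo compound to an alkyne.

Take the left side one partner at a time. In `COC(=O)[CH:5]=[N+:1]=[N-:7]` you have a chain of three of the ring atoms: C5 carries the ester group and one hydrogen, N1 in the middle bears the formal plus charge, and N7 at the tip bears the formal minus charge. In `[CH:9]#[C:3]Cc1cccc(F)c1` you have the other two: C9 is the terminal carbon with its hydrogen, and C3 carries the methylene group that leads to the fluorinated benzene ring.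

Now read across to the right side. Two bonds form, C5-C9 and N7-C3, and these two close the ring. C5-N1 drops to a single bond. C9-C3 is drawn triple on the left and double on the right. In the drawn ring, C5 keeps its ester group and its hydrogen and is bonded to N1 and C9. N1 and N7 are joined by a double bond, N7 is bonded to C3, and C3 still carries the methylene group. The ester group and the fluorinated benzene ring are drawn alike on both sides.

For the path itself, unless the sentence names something else, read every energy as electronic energy at B3LYP-D3(BJ)/def2-SVP in the gas phase and every barrier as measured from the complex of the two partners. For the bonds, the bond orders are of Wiberg's kind, in the IAO basis.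

You follow C5 and C9, and N7 and C3, as pairs of atoms. How far apart do they stand near the start of the stretch? At 4% of the stretch of the path in which the bonds change, the electronic energy at B3LYP-D3(BJ)/def2-SVP in the gas phase is 12.6 kcal/mol above the complex of the two partners, with C5-C9 at 2.52 Å (bond order 0.07), N7-C3 at 2.54 Å (0.06).

Now turn to the saddle point. Where does the transition state lie? 33% of the stretch of the path in which the bonds change lies before the transition state. How high is it? The calculation gives a 21.2 kcal/mol barrier in electronic energy above the complex of the two partners at B3LYP-D3(BJ)/def2-SVP in the gas phase. Beside that stands a 23.7 kcal/mol barrier in electronic energy above the complex of the two partners at ωB97M-V/def2-TZVP//B3LYP-D3(BJ)/def2-SVP in the gas phase. Is this transition state early or late? Early or late is judged here by the bond orders: on average the two forming bonds have come 29% of their way at the transition state (early under 40%, late over 60%), which makes it early; the place on the way, in per cent of the stretch, is a second measure. What lengths do C5-C9 and N7-C3 have there? At 33% of the stretch of the path in which the bonds change, the electronic energy at B3LYP-D3(BJ)/def2-SVP in the gas phase is 21.2 kcal/mol above the complex of the two partners, with C5-C9 at 2.19 Å (bond order 0.33), N7-C3 at 2.26 Å (0.28).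

Along the path the bonds change in one stage.

What lengths do C5-C9 and N7-C3 have at the close of the stretch? At 98% of the stretch of the path in which the bonds change, the electronic energy at B3LYP-D3(BJ)/def2-SVP in the gas phase is 32.3 kcal/mol below the complex of the two partners, with C5-C9 at 1.54 Å (bond order 0.98), N7-C3 at 1.55 Å (0.98). From the point at 98% of that stretch the energy has 7.2 kcal/mol yet to fall to the minimum at the product end of the path. Last comes a reaction energy that comes to -39.5 kcal/mol in electronic energy between the minima at the two ends of the path at B3LYP-D3(BJ)/def2-SVP in the gas phase.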